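Seeing the two molecules, the forecaster thought of a ring closure in which one new bond would run ahead of the other. Before going through that reasoning, I fix the names: partner A is `[CH2:8]=[C:4](C)/[CH:1]=[CH:6]/Cl`, which bears C1, C4, C6 and C8, and partner B is `N#C/[CH:5]=[CH:3]/Cl`, which bears C3 and C5. As drawn, C8 is the methylene end of partner A, C4 bears the methyl group, and C6 bears a chlorine. In partner B the cyano group sits on C5 and a chlorine on C3. The product `C[C:4]1=[CH:1][C@@H:6](Cl)[C@H:3](Cl)[C@@H:5](C#N)[CH2:8]1` is a cyclohexene, and its ring is made by the new bonds C8-C5 and C6-C3.

Now the argument itself. The forecaster mistakenly reasoned that the cyano group would make C5 the carbon of partner B most ready to take up electron density, when that carbon is in fact the far one, C3. It reasoned that the methyl group on C4 would push density toward C8. On that reasoning, C8 and C5 were expected to give the shorter contact at the saddle point. For C6 and C3 the forecaster argued that a chlorine on each carbon should make their approach less easy, and that this contact should be noticeably longer. On the barrier, the forecaster judged that a single cyano group would help partner B only somewhat, and that the chlorine on C6 would do nothing much for partner A. A moderate height was therefore expected. The forecaster pictured both new bonds as still long at the saddle point, and it concluded that the transition state should come early on the path.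

On to the optimised structure, starting with geometry. The reacting atoms form a ring of six atoms, endo, and the vibrational analysis shows a single imaginary frequency of 542i cm-1. The methylene end comes out with C8-C5 at 2.24 Å at the transition state. The forecast of 2.15 Å for C8-C5 is 0.09 Å shorter than the calculated value and counts as a hit. The contact between the two chlorine-bearing carbons has C6-C3 at 2.24 Å. For this second distance, the forecast of 2.48 Å for C6-C3 is 0.24 Å longer than the calculated value. Side by side, C8-C5 at the transition state, 2.24 Å, and C6-C3, 2.24 Å, are about the same.

Next question: how far have the bonds changed? A note on definitions for later: the charges are IAO charges and the bond orders are of Wiberg's kind, in the IAO basis, at B3LYP-D3(BJ)/def2-SVP. At the saddle point I find C8-C5 with a bond order of 0.35 at the transition state and C6-C3 with a bond order of 0.36. Inside partner A there is C4-C1 with a bond order of 1.36, and inside partner B C5-C3 with a bond order of 1.42. As a progress figure, the two forming bonds have made 36% of their change in bond order on average. About the sequence, along the path C6-C3 and C8-C5 change together. Where the saddle point lies on the path: the blind forecast that the transition state would be early holds: the saddle point is early.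

Finally the energies. Convention to remember: energies are given in electronic energy at ωB97M-V/def2-TZVP//B3LYP-D3(BJ)/def2-SVP in the gas phase, unless something else is named, and a barrier is counted from the separated molecules. The whole step comes with a reaction energy of -47.7 kcal/mol in electronic energy between the separate, relaxed molecules of the two sides at ωB97M-V/def2-TZVP//B3LYP-D3(BJ)/def2-SVP in the gas phase. The climb to the saddle point is a barrier in electronic energy above the separated molecules at ωB97M-V/def2-TZVP//B3LYP-D3(BJ)/def2-SVP in the gas phase that comes to 20.2 kcal/mol. Set against that number, the blind forecast of 22.0 kcal/mol for the barrier in electronic energy above the separated molecules at ωB97M-V/def2-TZVP//B3LYP-D3(BJ)/def2-SVP in the gas phase lies 1.8 kcal/mol over the calculated value and counts as a hit.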